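The forecaster's first thought concerned what kind of step this is: `N(C(c1ccc(/C(=N/C[C:7]#[CH:5])N)cc1)=O)c1ccc2CC[C@@H](CC(O)=O)Cc2c1.c1(ccc(OC)cc1)[N:1]=[N+:4]=[N-:6]>>C1[C@H](Cc2c(C1)ccc(NC(c1ccc(/C(N)=N/C[c:7]3[cH:5][n:1]([n:4][n:6]3)-c3ccc(OC)cc3)cc1)=O)c2)CC(=O)O`.

The drawing shows a cycloaddition of an azide to a terminal alkyne that gives the 1,4-triazole.

The forecaster had the drawings, the bonds that change, the method and what was asked, and no number. What can anyone read from the drawing? Two bonds form, C5-N1 and C7-N6. C5 bears the alkyne hydrogen and C7 bears the methylene group. N1 bears the anisyl ring and N6 is the terminal azide nitrogen.

What has to be known next is what the barrier is made of, and the forecaster began with the substituents. The forecaster reasoned that the methylene group would insulate the alkyne from the amidine and the rest of the substrate. It expected little electronic effect from the amidine. The forecaster judged that the para-methoxy group would have a small influence on the azide. What, then, would the cost be? The forecaster argued that the barrier would come mainly from bending the azide and the alkyne away from linearity. It reasoned that early bond formation would repay this cost only in part. The forecaster thought that the partners would lose some of their mutual contact at the transition state, and that this would add a little to the barrier.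

And the two new bonds? The forecaster reasoned that N1 would carry the larger orbital coefficient in the relevant interaction. It thought that the terminal carbon C5 would be unhindered. The forecaster expected C5-N1 to be the shorter of the two new bonds at the transition state. It reasoned that C7-N6 would be the longer one.

Each of these claims needs a number to test it.

OrbMol v2 (a neural network potential) supplied energies and geometries. The potential imitates ωB97M-V with def2-TZVPD. A small network trained on similar steps at the potential's target DFT level corrected geometries and energies alike.

Counting starts at the complex of both partners, with gas-phase electronic energy.

How high is the step? The computation gives a barrier of 24.1 kcal/mol. The blind forecast of 23.0 kcal/mol for the barrier ended up 1.1 kcal/mol too low. A single conformer and arrangement of the partners was followed, and a lower one is not ruled out.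

What does the step yield overall? Between reactant and product stands a reaction energy that comes to -70.9 kcal/mol, between the two end minima.

Next, what does the transition state look like, bond by bond? The charges and the Wiberg bond orders stem from GFN2-xTB. The alkyne unit there has a C5-C7 bond order of 2.58 in the transition structure. The azide unit has an N1-N4 bond order of 1.45 and an N4-N6 bond order of 2.06. The two new bonds show a C5-N1 bond order of 0.25 and a C7-N6 bond order of 0.26.

A length means little without a reference, so what do these bonds measure in the product? The computed structure shows C5-N1 measuring 1.35 Å at the end of the path and a C7-N6 distance of 1.36 Å at the product end of the path.

Now the transition state again, one bond at a time. The terminal alkyne carbon and the substituted azide nitrogen stand at a C5-N1 distance of 2.12 Å at the transition state. The forecast of 2.05 Å for C5-N1 turned out 0.07 Å too short.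

What remains is the other new bond, which comes out at a C7-N6 distance of 2.18 Å at the saddle. The forecast of 2.22 Å for C7-N6 proved 0.04 Å too long. A hydrogen bond that is not drawn joins a hydrogen on nitrogen to N6 at the saddle point and at the end.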